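In the reaction `C[B:2](C)[C@H:7]1[CH:4]=[CH:3][CH:9]=[C:1]1C1CC1>>C[B:2](C)[C@@H:4]1[CH:7]=[C:1](C2CC2)[CH:9]=[CH:3]1`, the dimethylboryl group sits on C7, the saturated ring carbon, which also carries one hydrogen. The cyclopropyl group stands on the neighbouring C1, and the other ring neighbour of C7, C4, carries a hydrogen. Boron has to leave C7 and bind to C4: B2-C4 forms and B2-C7 breaks. In the same step, C7-C1 and C3-C9 each rise to a double bond, while C4-C3 and C9-C1 each drop to a single bond. As drawn, from left to right, this step is a [1,5]-sigmatropic shift of a boryl group around a cyclopentadiene ring.

The forecaster reasoned that the empty p orbital on boron should bridge the two carbons in the transition state, and that this bridging would keep the barrier low. The forecaster argued that the product should gain from having the boryl group two positions away from the carbon bearing the cyclopropyl group. It reasoned that the cyclopropyl group should lose some conjugation on an internal diene carbon. The forecaster expected the two effects to nearly cancel. The separation should weigh slightly the heavier, and the step should be close to thermoneutral and marginally downhill.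

The level is ωB97M-V/def2-TZVP//B3LYP-D3(BJ)/def2-SVP in the gas phase and the energies are given in electronic energy, unless something else is named; a barrier is counted from the reactant at its lowest located minimum. The calculation finds a 3.0 kcal/mol barrier in electronic energy above the reactant at its lowest located minimum at ωB97M-V/def2-TZVP//B3LYP-D3(BJ)/def2-SVP in the gas phase. The blind forecast of 11.0 kcal/mol for the barrier in electronic energy above the reactant at its lowest located minimum at ωB97M-V/def2-TZVP//B3LYP-D3(BJ)/def2-SVP in the gas phase lies 8.0 kcal/mol over the calculated value.

The same saddle point can be quoted in other kinds of energy. Zero-point energy comes first, with a 2.8 kcal/mol barrier in electronic energy with zero-point energy above the reactant at its lowest located minimum at ωB97M-V/def2-TZVP//B3LYP-D3(BJ)/def2-SVP in the gas phase. Enthalpy comes next, with a 2.3 kcal/mol barrier in enthalpy above the reactant at its lowest located minimum at ωB97M-V/def2-TZVP//B3LYP-D3(BJ)/def2-SVP in the gas phase. Free energy with harmonic vibrations gives a 3.5 kcal/mol barrier in free energy (harmonic, 1 atm) above the reactant at its lowest located minimum at ωB97M-V/def2-TZVP//B3LYP-D3(BJ)/def2-SVP in the gas phase. The treatment of low modes after Grimme gives each vibration an entropy between that of a harmonic oscillator and that of a free rotor, closer to the rotor the softer the vibration, while zero-point energy and enthalpy stay harmonic. That treatment gives a 3.4 kcal/mol barrier in free energy (low modes after Grimme, 1 atm) above the reactant at its lowest located minimum at ωB97M-V/def2-TZVP//B3LYP-D3(BJ)/def2-SVP in the gas phase. A change of standard state gives a 3.5 kcal/mol barrier in free energy (harmonic, 1 M) above the reactant at its lowest located minimum at ωB97M-V/def2-TZVP//B3LYP-D3(BJ)/def2-SVP in the gas phase. Under the Grimme treatment, the same change gives a 3.4 kcal/mol barrier in free energy (low modes after Grimme, 1 M) above the reactant at its lowest located minimum at ωB97M-V/def2-TZVP//B3LYP-D3(BJ)/def2-SVP in the gas phase.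

The count can also start elsewhere. From the end of the path itself, the calculation places a 3.0 kcal/mol barrier in electronic energy above the minimum at the reactant end of the path at ωB97M-V/def2-TZVP//B3LYP-D3(BJ)/def2-SVP in the gas phase.

The step then leads to the shifted isomer. The path ends with a 1.1 kcal/mol reaction energy in electronic energy between the minima at the two ends of the path at ωB97M-V/def2-TZVP//B3LYP-D3(BJ)/def2-SVP in the gas phase. The geometry method has a 1.6 kcal/mol reaction energy in electronic energy between the minima at the two ends of the path at B3LYP-D3(BJ)/def2-SVP in the gas phase. The relaxed isomers show a 0.7 kcal/mol reaction energy in electronic energy between the separate, relaxed molecules of the two sides at ωB97M-V/def2-TZVP//B3LYP-D3(BJ)/def2-SVP in the gas phase. The blind forecast of -0.5 kcal/mol for the reaction energy in electronic energy between the separate, relaxed molecules of the two sides at ωB97M-V/def2-TZVP//B3LYP-D3(BJ)/def2-SVP in the gas phase lies 1.2 kcal/mol under the calculated value and counts as a hit.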